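In `COc1ccc([C:2]2=[C:5](C)[CH2:3][N:6]=[N:4][CH2:9]2)cc1>>COc1ccc([C:2]([C:5](C)=[CH2:3])=[CH2:9])cc1.[N:6]#[N:4]`, a para-methoxyphenyl group sits on C2 and a methyl group on C5, and these two carbons share the one carbon-carbon double bond of the ring. The step drawn here, read from left to right, is a retro-Diels-Alder loss of dinitrogen from a 3,6-dihydropyridazine to a diene. The reactant `COc1ccc([C:2]2=[C:5](C)[CH2:3][N:6]=[N:4][CH2:9]2)cc1` is a single molecule, built on a six-membered ring of four carbons and two nitrogens. C3 and C9 are its two methylene carbons; neither bears a substituent, and each is bonded to one nitrogen of the N4-N6 double bond, C3 to N6 and C9 to N4. The aryl group thus stands on the ring carbon next to C9, and the methyl group on the ring carbon next to C3. The product side holds two molecules. One is the diene `[CH2:3]=[C:5](C)[C:2](=[CH2:9])c1ccc(OC)cc1`, an open chain of the four former ring carbons, with C3 and C9 as its terminal methylene carbons and C5 and C2 as its inner carbons. The other is dinitrogen, `[N:6]#[N:4]`, made up of N4 and N6 alone. Two bonds break, C3-N6 and C9-N4, and both join a nitrogen to a methylene carbon. No bond forms between atoms that were unbonded on the reactant side. C3-C5 rises to a double bond, and so does C2-C9. C5-C2 drops to a single bond, and N4-N6 rises to a triple bond. In this class one molecule becomes two; a single level serves throughout, B3LYP-D3(BJ)/def2-SVP in the gas phase, for geometries and harmonic frequencies too; both reaction energies are differences between the separate, relaxed molecules of the two sides, product side less reactant side; 298.15 K, every species an ideal gas at 1 atm. The correction of this step is -14.6 kcal/mol: its reaction energy is -28.7 kcal/mol in electronic energy and -43.3 kcal/mol in free energy. The entropy term alone comes to -12.1 kcal/mol: two molecules move and turn freely where one did, and what was vibration is now free motion; zero-point energy and thermal enthalpy make up the other -2.5 kcal/mol of the correction. Class aside, over 8,144 computed steps in which one molecule becomes two, none larger than 24 non-hydrogen atoms, the corrections centre on a median of -15.1 kcal/mol, with four in five between -17.1 kcal/mol and -13.3 kcal/mol; where no class is known, take 15.1 kcal/mol off the electronic reaction energy and keep a margin of 2.0 kcal/mol. The margin is too narrow for some kinds of splitting, though, which take off about 18 kcal/mol. In this one class 345 steps are counted: median correction -14.8 kcal/mol, four fifths of them between -15.4 kcal/mol and -14.1 kcal/mol; this step's own correction lies inside that range. With the class known, take 14.8 kcal/mol off a further step's electronic reaction energy to get the one in free energy, with a margin of 0.7 kcal/mol (how far that range reaches from its median); neither margin says how accurate a reaction energy is at this level: each measures the spread of the correction. For this step the count of molecules alone leads to -43.8 kcal/mol, the calculation to -43.3 kcal/mol: a gap of 0.5 kcal/mol, inside the count's margin of 2.0 kcal/mol. With the class's median instead, -28.7 kcal/mol less 14.8 kcal/mol makes -43.5 kcal/mol, 0.2 kcal/mol away from the computed -43.3 kcal/mol, inside the class's margin of 0.7 kcal/mol; of the two the class's rule lands nearer. This step's electronic reaction energy is better taken from ωB97M-V/def2-TZVP, which on the same geometries gives -34.4 kcal/mol.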